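`C[C:7]#[N+:2][CH2-:4].CC[C:9]#[CH:8]>>CC[C:9]1=[CH:8][CH2:4][N:2]=[C:7]1C`

`C[C:7]#[N+:2][CH2-:4].C[Si](C)(C)[C:9]#[CH:8]>>C[Si](C)(C)[C:9]1=[CH:8][CH2:4][N:2]=[C:7]1C`

Taken from left to right as drawn, each of the two reactions is a 1,3-dipolar cycloaddition of a nitrile ylide to an alkyne.

The ethyl member and the trimethylsilyl member share one partner on the left-hand side, the nitrile ylide `C[C:7]#[N+:2][CH2-:4]`. Its reacting atoms run C7, N2, C4, with a formal positive charge on N2 and a formal negative charge on the methylene end C4. The other partner on the left is an alkyne with a hydrogen on its end carbon C8: `CC[C:9]#[CH:8]` in the ethyl member, `C[Si](C)(C)[C:9]#[CH:8]` in the trimethylsilyl member. The right-hand side of each member is one neutral molecule with a five-membered ring: `CC[C:9]1=[CH:8][CH2:4][N:2]=[C:7]1C` and `C[Si](C)(C)[C:9]1=[CH:8][CH2:4][N:2]=[C:7]1C`. Going round that ring, the atoms are C9, C8, C4, N2 and C7. Two new bonds join the partners, C7-C9 and C4-C8. The link between C9 and C8 is triple on the left and double on the right. The carbon-nitrogen triple bond of the ylide is a double bond on the right, and the charges on N2 and C4 are gone. Every pair of atoms bonded on the left is still bonded on the right. The one group changed is the one on C9, ethyl in one member and trimethylsilyl in the other. On the left it sits on the alkyne carbon C9, on the right on the ring carbon C9: on both sides, directly on an atom whose bonds change.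

The four numbers rest on the structures optimised at B3LYP-D3(BJ)/def2-SVP; reaction energies are ranked with their signs, the more negative being the lower, and not ranked at 1.0 kcal/mol or less apart; for both members the reaction energy is taken between the separate, relaxed molecules of the two sides, right-hand side less left-hand side; the four reaction energies are electronic energies, computed for the gas phase.

The ethyl member's reaction energy at M06-2X/def2-TZVP amounts to -91.9 kcal/mol, the trimethylsilyl member's to -85.6 kcal/mol: a difference of 6.3 kcal/mol, and the ethyl member lies lower.

At ωB97M-V/def2-TZVP, -96.4 kcal/mol is computed as the reaction energy of the ethyl member, -89.9 kcal/mol as that of the trimethylsilyl member, so that the ethyl member lies 6.5 kcal/mol lower.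

Subtracting the ethyl member's reaction energy from the trimethylsilyl member's gives the energy of a formal exchange: the trimethylsilyl member's reaction forwards, the ethyl member's backwards.

The shifts from M06-2X/def2-TZVP to ωB97M-V/def2-TZVP are -4.5 kcal/mol (the ethyl member) and -4.3 kcal/mol (the trimethylsilyl member); the difference was +6.3 kcal/mol and becomes +6.5 kcal/mol: a change of 0.2 kcal/mol.

The count for this class covers 330 pairs built from 305 reactions: the median shift of a reaction energy is 4.7 kcal/mol in size, the median change of a difference 0.2 kcal/mol; eight in ten differences change by 0.5 kcal/mol or less; of 187 pairs with a lower member at M06-2X/def2-TZVP, that member is still the lower at ωB97M-V/def2-TZVP in 174, the other one in none, and the call is too close in 13; this pair was itself counted for the class.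

Given a further pair from this class, the difference at ωB97M-V/def2-TZVP can be put equal to the one at M06-2X/def2-TZVP, a rule that is off by 0.5 kcal/mol or less eight times out of ten; the ranking is kept in 174 of 187 ranked pairs; a difference changes by 0.2 kcal/mol in the median, a reaction energy on its own shifts by 4.7 kcal/mol: at least twice as much; whether either level is right in itself, these counts do not say.

This pair's own difference changes by 0.2 kcal/mol between the two settings, within the rule's 0.5 kcal/mol; the ranking is the same both times: the ethyl member lies lower at M06-2X/def2-TZVP and at ωB97M-V/def2-TZVP.

How often such an estimate holds was counted on some computed cases of the class; for further cases it may hold less often.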